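Notes for later on this step: `c1(ccc([C:3](c2cc(nc(Cl)c2)SC)=[CH2:4])cc1)OC.C[CH:2]C>>c1cc([C:3](c2cc(SC)nc(Cl)c2)[CH2:4][CH:2](C)C)ccc1OC`. Start with the groups. C3 carries two rings: a benzene ring with a methoxy group para to the attachment point, and a pyridine ring with a chlorine and a methylthio group on the two carbons flanking its nitrogen. C4 is the bare methylene, joined to C3 by the drawn double bond and carrying two hydrogens. C2 is the radical carbon of the partner, with two methyl groups and one hydrogen on it. So C2 attaches at C4, the atom with no ring on it, and both rings stay on C3.

The change drawn is an attack of a carbon radical at the methylene carbon of a vinyl arene.

One bond forms, C4-C2. C4-C3 turns into a single bond. In the product the unpaired electron is drawn on C3, the carbon holding both rings.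

Open questions: how far apart are C4 and C2 at the transition state, and how much has C4-C3 stretched there? The drawn double bond appears as C4-C3 at 1.33 Å at the path's start. The computation finds C4-C2 at 2.37 Å in the transition structure, with C4-C3 measuring 1.36 Å at the saddle. Compare C4-C2 at 1.55 Å at the product end, with a C4-C3 length of 1.50 Å at the path's end.

How high is the climb, and where does the step finish? For the energies, the zero is the partners' complex, with gas-phase electronic energy. The neural network potential OrbMol v2 yielded both energies and geometries. This step comes out with a barrier of 3.8 kcal/mol. The final figure is a -32.1 kcal/mol reaction energy, from start to end of the path. A single arrangement and conformer of the partners was followed, and a lower one is not ruled out. The potential stands in for ωB97M-V with def2-TZVPD.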